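Which bonds change in the step `CCOC[CH:7]=[O+:9][BH-:8](C)C>>CCOC[CH2:7][O:9][B:8](C)C`, and what is the molecule on each side? On the left, C7 carries one hydrogen and an ethoxymethyl group and is double-bonded to O9, which bears a formal positive charge; B8, bonded to O9, carries H8 and two methyl groups and bears a formal negative charge. This reactant is the adduct of ethoxyacetaldehyde and dimethylborane, and the product is the dimethylborinic ester of ethoxyethanol. The step drawn here, read from left to right, is a hydride shift from boron to carbon in the Lewis adduct of a borane and a carbonyl compound. On the product side the new bond H8-C7 stands, and B8-H8 is gone. C7 carries two hydrogens there, and C7-O9 drops to a single bond. B8 is bonded to three atoms, O9 and two methyl carbons, and neither B8 nor O9 bears a formal charge. The two levels differ in how the energy is computed, not in the structures: the geometries are those of B3LYP-D3(BJ)/def2-SVP; each reaction energy is taken between the reactant and the product, each at its lowest located minimum; the energies are electronic, in the gas phase. At B3LYP-D3(BJ)/def2-SVP this step's reaction energy is -49.2 kcal/mol; at B3LYP-D3(BJ)/def2-TZVP it is -47.0 kcal/mol; the shift is +2.2 kcal/mol. Among the 253 steps counted for this class, the same change of level shifts the reaction energy by +1.1 kcal/mol in the median, by +0.3 kcal/mol to +1.5 kcal/mol in eight of ten; among those counted, this step lies over that span. On a further step of the class, the estimate of the reaction energy at B3LYP-D3(BJ)/def2-TZVP is the value at B3LYP-D3(BJ)/def2-SVP plus 1.1 kcal/mol, with a margin of 0.8 kcal/mol, as far as that span reaches from the median; that margin is on the change of level alone. This step by the rule: -49.2 kcal/mol plus 1.1 kcal/mol comes to -48.1 kcal/mol, where B3LYP-D3(BJ)/def2-TZVP gives -47.0 kcal/mol, 1.1 kcal/mol away, outside the margin.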